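Question: for the fragmentation `C[C@@H]1[N:8]([CH2:5][C:4]#[N:1])[CH2:6]1>>C[C@@H]1[N:8]=[CH:6]1.[NH:1]=[C:4]=[CH2:5]`, what would one forecast from the structures alone for the barrier, the changing bond lengths and the look of the transition state, and how does each guess stand against the calculation?

The forecaster could see the drawn structures, the list of bonds that change, the method and the medium. It could see no energy, no distance and no bond order.

The structures say this much. The reactant `C[C@H]1[CH2:6][N:8]1[CH2:5][C:4]#[N:1]` is a three-membered ring of two carbons and N8, with a methyl group on one ring carbon and a cyanomethyl group on N8. H6 sits on the other ring carbon, C6. In the step N1-H6 forms, C6-H6 breaks and N8-C5 breaks. C6-N8 rises to a double bond inside the small ring, which gives `C[C@H]1[CH:6]=[N:8]1`. The cyanomethyl group leaves with the former H6 on N1 as `[CH2:5]=[C:4]=[NH:1]`. The reacting atoms H6, C6, N8, C5, C4 and N1 make a ring of six atoms at the transition state.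

The forecaster reasoned that a double bond inside a three-membered ring should make the product ring costly to reach. It reasoned further that giving up the triple bond of the cyano group for two double bonds should cost energy, and that N1 should be a poor acceptor for H6. The methyl group was expected to matter neither way. The forecaster concluded that the barrier should lie above what an ordinary fragmentation of this type would need. The forecaster assumed a strongly endothermic step, so it expected a transition state that looks like the products. H6 should then already be close to N1, and N8-C5 should be clearly stretched.

Now the calculation, geometry to begin with. N8-C5 starts from an N8-C5 distance of 1.45 Å at the reactant end of the path, and C6-H6 from a C6-H6 distance of 1.10 Å. The calculation gives for the saddle point lengths of 1.18 Å for N1-H6 and 1.53 Å for C6-H6 and 2.19 Å for N8-C5 at the transition state. The finished bond to nitrogen shows an N1-H6 distance of 1.03 Å at the product end of the path.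

For the state of the bonds, the bond orders are of Wiberg's kind, in the IAO basis and the charges are IAO charges, at B3LYP-D3(BJ)/def2-SVP. By that count on average the three forming and breaking bonds stand at 68% of their change in bond order at the transition state. For the two breaking bonds, the bond order of C6-H6 at the transition state, 0.29, and that of N8-C5, 0.33, are about the same. As for the course of the path, along the path the bonds change in one stage.

For the energies, the level is ωB97M-V/def2-TZVP//B3LYP-D3(BJ)/def2-SVP in the gas phase and the energies are given in electronic energy, unless something else is named; a barrier is counted from the minimum at the reactant end of the path. The calculation gives a 73.4 kcal/mol barrier in electronic energy above the minimum at the reactant end of the path at ωB97M-V/def2-TZVP//B3LYP-D3(BJ)/def2-SVP in the gas phase. For the step as a whole it gives a reaction energy of 46.7 kcal/mol in electronic energy between the minima at the two ends of the path at ωB97M-V/def2-TZVP//B3LYP-D3(BJ)/def2-SVP in the gas phase.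

The verdicts follow, guess by guess. On the height of the climb, the blind forecast of 57.0 kcal/mol for the barrier in electronic energy above the minimum at the reactant end of the path at ωB97M-V/def2-TZVP//B3LYP-D3(BJ)/def2-SVP in the gas phase came out 16.4 kcal/mol too low. On the place of the saddle point, the blind forecast that the transition state would be late holds: the saddle point is late. On the new bond to hydrogen, the blind forecast of 1.32 Å for N1-H6 at the transition state came out 0.14 Å too long, which counts as a hit. On the exocyclic bond at the ring nitrogen, the forecast of 2.05 Å for N8-C5 came out 0.14 Å too short, which counts as a hit.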